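How high is the barrier of the step `FC(F)(F)c1cccc[n:8]1.[CH2:7]1[O:9][O:3]1>>FC(F)(F)c1cccc[n+:8]1[O-:9].[CH2:7]=[O:3]`?

N8-O9 has to be made, and O9-O3 and O9-C7 have to be broken. The step drawn here, read from left to right, is an oxidation of a pyridine at nitrogen to its N-oxide by a dioxirane. The pyridine `FC(F)(F)c1cccc[n:8]1` is a six-membered ring of five carbons and one nitrogen, and a ring carbon next to the nitrogen carries a trifluoromethyl group. N8 has two ring neighbours, no hydrogen and no formal charge; one neighbour is the carbon with the trifluoromethyl group, and the other bears a hydrogen. The dioxirane `[CH2:7]1[O:9][O:3]1` is a three-membered ring of one carbon and two oxygens. Its carbon, C7, carries two hydrogens and is bonded to both O9 and O3, and those two oxygens are bonded to each other. New in the N-oxide `[O-:9][n+:8]1ccccc1C(F)(F)F` is N8-O9, with a positive formal charge on N8 and a negative one on O9, whose sole neighbour is N8. In formaldehyde `[CH2:7]=[O:3]`, O3-C7 rises to a double bond.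

Measured from the separated molecules, the two barriers share one level, B3LYP-D3(BJ)/def2-SVP, which also gave geometries and harmonic frequencies; each gas counts as ideal, 1 atm, 298.15 K; in this class two molecules meet at the saddle point. To reach a free energy of activation the electronic barrier is corrected for zero-point energy, for thermal enthalpy and, through minus the temperature times its change, for entropy. This step shows 15.1 kcal/mol as electronic barrier and 26.5 kcal/mol in free energy, hence a correction of +11.4 kcal/mol. By itself the entropy term is +11.5 kcal/mol: two molecules that moved freely are one unit at the saddle point, and that motion is now vibration. 33 of this class's steps give a median correction of +11.9 kcal/mol; their middle four fifths span +9.9 kcal/mol to +12.5 kcal/mol; the step told here lies inside that range. On a further step of the class add 11.9 kcal/mol to the electronic barrier and keep a margin of 2.0 kcal/mol: that held in at least four of five counted steps. Here: 27.0 kcal/mol by the sum, 26.5 kcal/mol by the calculation: 0.5 kcal/mol apart, inside the margin.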